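What has to change in `O=[C:8]=[C:2](Cl)Cl.C[C:4]#[CH:3]>>C[C:4]1=[CH:3][C:2](Cl)(Cl)[C:8]1=O`, and how high is the barrier of this step?

The step drawn here, read from left to right, is a [2+2] cycloaddition of a ketene with an alkyne to a cyclobutenone.

Start with the bonds. Two bonds have to be made: C2-C3 forms, and C8-C4 forms. Nothing is broken outright, but two existing bonds lose order: C2-C8 drops from a double bond to a single bond, and C4-C3 drops from a triple bond to a double bond.

Now look at what carries those bonds. The ketene here is dichloroketene, `O=[C:8]=[C:2](Cl)Cl`. C8 is its carbonyl carbon, with one double bond to oxygen and another to C2, and it bears no other substituent. C2 is the ketene's outer carbon, and it bears two chlorine atoms and no hydrogen. The alkyne is propyne, `C[C:4]#[CH:3]`, and its triple bond joins C4 and C3. C4 is the internal alkyne carbon and bears the methyl group, while C3 is the terminal alkyne carbon and bears one hydrogen.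

Each molecule has two different reacting ends, so two pairings can be drawn. This step pairs C2, the carbon with the chlorines, with C3, the carbon with the hydrogen. It pairs C8, the carbonyl carbon, with C4, the carbon with the methyl group.

The product, `C[C:4]1=[CH:3][C:2](Cl)(Cl)[C:8]1=O`, holds a new four-membered ring made of C2, C3, C4 and C8. C2 now bears both chlorines on a saturated ring carbon, C8 is a ring ketone carbon, and C3 and C4 share the ring's carbon-carbon double bond.

The geometries come from B3LYP-D3(BJ)/def2-SVP; the barriers, electronic energies in the gas phase, count from the separated molecules. This step's barrier is 13.5 kcal/mol at B3LYP-D3(BJ)/def2-SVP and 16.1 kcal/mol at B3LYP-D3(BJ)/def2-TZVP: it moves by +2.6 kcal/mol. Over 33 steps of the class, computed alike, that change has a median of +2.9 kcal/mol; its middle eight tenths run from +2.2 kcal/mol to +3.8 kcal/mol: this step lies inside that span. A next step of this class computed alike: its barrier at B3LYP-D3(BJ)/def2-SVP plus the class's median, give or take 0.9 kcal/mol, is what to expect at B3LYP-D3(BJ)/def2-TZVP: it held in eight of ten or more of these steps. This step's own sum, 16.4 kcal/mol, misses its barrier at B3LYP-D3(BJ)/def2-TZVP by 0.3 kcal/mol: within the allowance; taken as it is, the barrier at B3LYP-D3(BJ)/def2-SVP misses that at B3LYP-D3(BJ)/def2-TZVP by 2.6 kcal/mol; this step is one of the 33 steps counted.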